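Reading the drawing of `N[C@@H:4]1[NH:1][C:7](=O)O[CH2:3]1>>[H]/[N:1]=[CH:4]\N.O=[C:7]1O[CH2:3]1`, the groups at the reacting atoms: an amino group and one hydrogen on C4, one hydrogen on N1, a carbonyl oxygen and the ring oxygen on C7, two hydrogens and the ring oxygen on C3. A carbon-carbon bond forms, a carbon-carbon bond breaks, a carbon-nitrogen bond breaks and a carbon-nitrogen single bond becomes a double bond: this step and the other members of its class, steps that start from one molecule, taken from two public data sets and computed anew, share this pattern of bonds. The sorting looks at the changing bonds and at which of them share an atom, at nothing beyond in the molecule; the members hold up to 10 non-hydrogen atoms.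

The reactant is a single molecule, a cyclic carbamate: a five-membered ring running C4, N1, C7, the ring oxygen, C3 and back to C4. The carbonyl carbon C7 is bonded to N1 and to the ring oxygen, and that oxygen also links it to the methylene carbon C3. C4 is a stereocentre, with the amino group outside the ring. Two ring bonds break, C4-C3 and N1-C7, and they share no atom. C3-C7 forms between two carbons that are both bonded to the ring oxygen. C4-N1 rises to a double bond. At the saddle point the reacting atoms C3, C4, N1 and C7 form a ring of four atoms. Two molecules result. New in `O=[C:7]1[CH2:3]O1` is a three-membered ring of C3, C7 and the oxygen, with C7 as its carbonyl carbon. New in `[H]/[N:1]=[CH:4]\N` is the open chain, where C4 bears a double bond to N1 next to the amino group.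

One level throughout, B3LYP-D3(BJ)/def2-SVP, geometries and harmonic frequencies included; 298.15 K, an ideal gas at 1 atm; in this class one molecule passes through the saddle point; each barrier is taken from the minimum at the reactant end of the path. Zero-point energy, thermal enthalpy and entropy all change on the way up; the first two changes, and minus the temperature times the third, make the electronic barrier a free energy of activation. In electronic energy the barrier is 88.1 kcal/mol, in free energy 83.2 kcal/mol: this step's correction comes to -4.9 kcal/mol. -1.1 kcal/mol is the entropy term by itself: translation and nearly all rotation of the single molecule carry through to the saddle point unchanged. Counted over 151 of the class's steps, the correction has a median of -3.0 kcal/mol; the middle four fifths reach from -4.1 kcal/mol to -1.5 kcal/mol; the step told here lies under that range. A margin of 1.5 kcal/mol around the electronic barrier less 3.0 kcal/mol took in at least four in five of these steps: keep it for a further step. Applied here the rule yields 85.1 kcal/mol, the calculation 83.2 kcal/mol; that leaves 1.9 kcal/mol, which is outside the margin.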